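In `Br[c:7]1o[cH:4][cH:8][cH:3]1.O=C[C:1](F)=[CH2:6]>>O=C[C@@:1]1(F)[C@@:7]2(Br)O[C@H:4]([CH:8]=[CH:3]2)[CH2:6]1` the bonds to be made are C7-C1 and C4-C6. Three drawn double bonds have to give way: C7-C3 drops to a single bond, C8-C4 drops to a single bond, and C1-C6 drops to a single bond, while C3-C8 rises to a double bond. As drawn, from left to right, this step is a Diels-Alder reaction.

The left side holds two molecules. `Br[c:7]1[cH:3][cH:8][cH:4]o1` is a furan, a five-membered ring of four carbons and one oxygen, with bromine on C7 and hydrogen on C4. `[CH2:6]=[C:1](F)C=O` is an aldehyde with a chain of three carbons: C1 carries fluorine and the formyl group, and C6 is a methylene end. The right side holds one molecule, `O=C[C@:1]1(F)[CH2:6][C@H:4]2[CH:8]=[CH:3][C@:7]1(Br)O2`. Its carbons C7, C1, C6, C4, C8 and C3 form a six-membered ring, and the furan oxygen bridges that ring from C7 to C4. The bridge divides the skeleton into two five-membered rings that share the oxygen, one through C3 and C8, the other through C1 and C6. The new bond C7-C1 links two carbons that carry no hydrogen, while the new bond C4-C6 has hydrogen on both of its ends. As drawn, C1, C7 and C4 are stereocentres, each with a fixed configuration.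

In this class two molecules become one; the level is B3LYP-D3(BJ)/def2-SVP in the gas phase, for geometries and harmonic frequencies too; for both reaction energies the reactant side's energy is taken off the product side's: a difference between the separate, relaxed molecules of the two sides; free energies are for ideal gases at 298.15 K, each species at 1 atm. The correction of this step is +17.0 kcal/mol: its reaction energy is -10.8 kcal/mol in electronic energy and 6.2 kcal/mol in free energy. Two molecules end as one, so free motion has turned into vibration: the entropy term alone comes to +14.9 kcal/mol; the remaining +2.1 kcal/mol of the correction comes from zero-point energy and thermal enthalpy. For the 22,021 computed steps of whatever class in which two molecules become one, the largest with 28 non-hydrogen atoms, the corrections centre on a median of +18.1 kcal/mol, with four in five between +16.1 kcal/mol and +19.7 kcal/mol; for a step whose class is not counted, that gives: electronic reaction energy plus 18.1 kcal/mol, margin 2.0 kcal/mol. That margin comes from the classes counted, most of them cycloadditions, and does not hold for every class: many steps that join two molecules add only about 15 kcal/mol. Counting this class alone, 4,078 steps give a median correction of +18.9 kcal/mol, four in five between +17.3 kcal/mol and +19.7 kcal/mol; the step told here stands under that range. The class's rule gives a further step's reaction energy in free energy as its electronic reaction energy plus 18.9 kcal/mol, give or take 1.6 kcal/mol, as far as that range reaches from the median; a margin here is on the correction alone, not on the reaction energy's own accuracy. On this step, by the count of molecules alone, -10.8 kcal/mol plus 18.1 kcal/mol gives 7.3 kcal/mol, 1.1 kcal/mol from the computed 6.2 kcal/mol: inside the count's margin of 2.0 kcal/mol. By the class's rule the estimate is -10.8 kcal/mol plus 18.9 kcal/mol, or 8.1 kcal/mol: a gap of 1.9 kcal/mol to the computed 6.2 kcal/mol, outside that rule's margin of 1.6 kcal/mol; of the two the rule by the count of molecules lands nearer.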